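Which bonds have to be made and which broken in `CC(C)/[C:7](C)=[S+:9]/[O-:1].FC(F)(F)[C:6]#[C:4]C(F)(F)F>>CC(C)[C@:7]1(C)[S:9][O:1][C:4](C(F)(F)F)=[C:6]1C(F)(F)F`? The step drawn here, read from left to right, is a 1,3-dipolar cycloaddition of a sulfine (a thiocarbonyl oxide) to an alkyne. You need two new bonds: C7-C6 and O1-C4. And what is broken outright? Nothing, as drawn. C7-S9 drops to a single bond, and C6-C4 drops to a double bond.

What are the two molecules? The one on the left is the sulfine, and C7 carries its two carbon groups, a methyl group and an isopropyl group. C7 is double-bonded to S9. S9 bears the positive formal charge and a single bond to O1, and O1 bears the negative formal charge. You can read the three atoms as a chain, with C7 and O1 at its two ends.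

The one on the right is the alkyne. C6 and C4 are joined by a triple bond, and each of them carries one trifluoromethyl group. Both alkyne carbons bear the same group, so the two ends of this molecule are alike as drawn. Which end meets which? In the labels, C7 meets C6 and O1 meets C4.

What is new in the product? A five-membered ring: three atoms from the sulfine and two from the alkyne, closed by the new bonds C7-C6 and O1-C4. C7 is now a stereocentre bearing the methyl group, the isopropyl group, S9 and C6. C4 and C6 hold the ring double bond, each with its trifluoromethyl group, and the formal charges on S9 and O1 are gone.

Barriers from the separated molecules, in electronic energy, in the gas phase, on geometries optimised at B3LYP-D3(BJ)/def2-SVP. 4.6 kcal/mol at B3LYP-D3(BJ)/def2-SVP, 15.2 kcal/mol at ωB97M-V/def2-TZVP: this step's barrier moves by +10.6 kcal/mol between the two. Eight of ten of the 511 steps of its class computed alike show a move between +9.5 kcal/mol and +11.7 kcal/mol, with a median of +10.6 kcal/mol: this step lies inside that span. For a next step of this class computed alike: add the class's median to the barrier at B3LYP-D3(BJ)/def2-SVP and allow for 1.1 kcal/mol: so near the sum came to the barrier at ωB97M-V/def2-TZVP in eight of ten or more of these steps. On this step itself 4.6 kcal/mol with the median added gives 15.2 kcal/mol, 0.0 kcal/mol from the 15.2 kcal/mol at ωB97M-V/def2-TZVP: within that allowance.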